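Start with what sits on the reacting atoms in `[CH2:5]=[N+:3]=[N-:2].Fc1cc(F)cc(C[C:4]#[CH:6])c1>>Fc1cc(F)cc(C[C:4]2=[CH:6][N:2]=[N:3][CH2:5]2)c1`. The left-hand molecule is diazomethane, a chain of C5, N3 and N2. C5 carries two hydrogens and no other group, N3 in the middle bears a formal positive charge, and N2 at the end bears a formal negative charge and has no hydrogen. The other molecule is a terminal alkyne. C6 is the open end of its triple bond and carries one hydrogen. C4, the inner alkyne carbon, carries a methylene group, and that methylene links it to a benzene ring with two fluorine atoms, each meta to the link. The two ends of the diazo chain add across the triple bond, and two bonds form in the same step: C5-C4 at the substituted carbon and N2-C6 at the terminal carbon. C5-N3 drops to a single bond, and C4-C6 drops from a triple to a double bond. The product has a new ring of five atoms, in which C5 now stands between N3 and C4, C6 stands between C4 and N2, and neither nitrogen bears a formal charge.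

A card (the numbers of one class's reactions, counted together) of this reaction's class rests on 44 reactions that we have computed ourselves; each is, as drawn, a 1,3-dipolar cycloaddition of a diazo compound to an alkyne; all of them pair a diazo compound with a terminal alkyne; the card takes, of each reaction, the path that bonds the substituted carbon of the alkyne to the carbon end of the dipole. The level is ωB97M-V/def2-TZVP//B3LYP-D3(BJ)/def2-SVP in the gas phase, the energies are electronic, and a barrier counts from the separated molecules. From 12.3 kcal/mol to 18.8 kcal/mol run the middle eight tenths of the card's barriers; the median of all is 15.3 kcal/mol. Tried on its own members, each left out in turn, the median of the others misses the calculated barrier by 2.6 kcal/mol on the mean; 55% of these estimates lie within two kcal/mol. Left out in its turn, this reaction is given 15.0 kcal/mol. This reaction's own calculation finds a barrier of 16.7 kcal/mol. Against the card's middle eight tenths this barrier lies inside the span. Estimate and calculation lie 1.7 kcal/mol apart, the estimate too low; on the mean the card errs by 2.6 kcal/mol, so this miss is the smaller. At the saddle point, for C5-C4 the card's middle eight tenths run from 2.24 Å to 2.34 Å, the card's estimate is 2.27 Å, the calculated length 2.23 Å; for N2-C6 the card's middle eight tenths run from 2.12 Å to 2.33 Å, the card's estimate is 2.30 Å, the calculated length 2.33 Å.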